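What does "the barrier" of this step mean, when one saddle point can be quoted as several numbers?

Look first at the step as drawn: `C[CH:5]=[N+:3]=[N-:6].CC[C:7]#[C:9]C>>CC[C:7]1=[C:9](C)[N:6]=[N:3][C@H:5]1C`. C5 carries a methyl group and one hydrogen, and it is bonded to N3, which is bonded to the terminal N6. In the other molecule, C7 carries an ethyl group and C9 a methyl group, and these two carbons share the triple bond. C5-C7 and N6-C9 form, C5-N3 drops to a single bond, and C7-C9 drops to a double bond. The product is a ring of five atoms.

As drawn, from left to right, this step is a 1,3-dipolar cycloaddition of a diazo compound to an alkyne.

The forecaster reasoned that an alkyne with only alkyl groups would be a poor acceptor. It expected no strong electronic lowering of the barrier. It thought that bending the linear triple bond on approach would make the alkyne less reactive. The forecaster reasoned that trading two pi bonds for two sigma bonds would release energy. It expected the loss of the dipole's stabilisation and the cost of a ring with two double bonds to temper that release.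

Now we need a convention. Unless something else is named, barriers are counted from the separated molecules and given in electronic energy, in the gas phase, at ωB97M-V/def2-TZVP//B3LYP-D3(BJ)/def2-SVP. The calculation gives this step a 17.3 kcal/mol barrier at ωB97M-V/def2-TZVP//B3LYP-D3(BJ)/def2-SVP in the gas phase, in electronic energy, above the separated molecules. The blind forecast of 18.0 kcal/mol for the barrier in electronic energy above the separated molecules at ωB97M-V/def2-TZVP//B3LYP-D3(BJ)/def2-SVP in the gas phase turned out 0.7 kcal/mol too high, which counts as a hit.

Now walk through the kinds of energy for this same saddle point. With zero-point energy included, it carries an 18.5 kcal/mol barrier at ωB97M-V/def2-TZVP//B3LYP-D3(BJ)/def2-SVP in the gas phase, in electronic energy with zero-point energy, above the separated molecules. Enthalpy comes next, with a 17.8 kcal/mol barrier at ωB97M-V/def2-TZVP//B3LYP-D3(BJ)/def2-SVP in the gas phase, in enthalpy, above the separated molecules. Free energy in the harmonic treatment gives a 31.8 kcal/mol barrier at ωB97M-V/def2-TZVP//B3LYP-D3(BJ)/def2-SVP in the gas phase, in free energy (harmonic, 1 atm), above the separated molecules.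

The treatment of low modes after Grimme gives each vibration an entropy between that of a harmonic oscillator and that of a free rotor, closer to the rotor the softer the vibration, while zero-point energy and enthalpy stay harmonic. Under that treatment the step shows a 31.6 kcal/mol barrier at ωB97M-V/def2-TZVP//B3LYP-D3(BJ)/def2-SVP in the gas phase, in free energy (low modes after Grimme, 1 atm), above the separated molecules. The other standard state gives a 29.9 kcal/mol barrier at ωB97M-V/def2-TZVP//B3LYP-D3(BJ)/def2-SVP in the gas phase, in free energy (harmonic, 1 M), above the separated molecules for the harmonic case, and a 29.7 kcal/mol barrier at ωB97M-V/def2-TZVP//B3LYP-D3(BJ)/def2-SVP in the gas phase, in free energy (low modes after Grimme, 1 M), above the separated molecules for the low modes after Grimme.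

Last, where does the step lead? The path closes with a -48.3 kcal/mol reaction energy at B3LYP-D3(BJ)/def2-SVP in the gas phase, in electronic energy, between the minima at the two ends of the path. A second figure is a -52.9 kcal/mol reaction energy at ωB97M-V/def2-TZVP//B3LYP-D3(BJ)/def2-SVP in the gas phase, in electronic energy, between the minima at the two ends of the path. A third is a -58.2 kcal/mol reaction energy at ωB97M-V/def2-TZVP//B3LYP-D3(BJ)/def2-SVP in the gas phase, in electronic energy, between the separate, relaxed molecules of the two sides. The blind forecast of -45.0 kcal/mol for the reaction energy in electronic energy between the separate, relaxed molecules of the two sides at ωB97M-V/def2-TZVP//B3LYP-D3(BJ)/def2-SVP in the gas phase turned out 13.2 kcal/mol too high.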